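Let us put both molecules on the board, `CC(=O)[N-:3][N+:7](C)=[CH2:6]` and `Br[C:9]#[CH:1]`, and read what sits where. N3 carries the formal negative charge and is bonded to the carbonyl carbon of an acetyl group. Its neighbour N7 carries the formal positive charge, a methyl group and a double bond to the methylene carbon C6. In the alkyne, C9 bears the bromine and C1 bears a hydrogen.

Now the product, `CC(=O)[N:3]1[N:7](C)[CH2:6][C:9](Br)=[CH:1]1`. Two bonds form: C6-C9 is a new bond, and N3-C1 is a new bond. C6-N7 drops to a single bond. C9-C1, drawn triple in the alkyne, is drawn double in the product. The product is a five-membered ring, with the bromine on the carbon next to the methylene group and the acetyl group still on N3. Both formal charges are gone.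

The saddle point and the minima on both sides were optimised at B3LYP-D3(BJ)/def2-SVP, and every other level we look at takes those structures as they are. What do we want to know? How high is the barrier at the level of the geometries, and what does each of the other levels give for it? What does the dispersion term do to it?

A word on convention before any number: energies are given in electronic energy at B3LYP-D3(BJ)/def2-SVP in the gas phase, unless something else is named, and a barrier is counted from the separated molecules. For the approach of the two molecules the calculation finds a barrier of 7.2 kcal/mol in electronic energy above the separated molecules at B3LYP-D3(BJ)/def2-SVP in the gas phase. We take away the dispersion term and keep the basis set, and we get a barrier of 14.4 kcal/mol in electronic energy above the separated molecules at B3LYP/def2-SVP//B3LYP-D3(BJ)/def2-SVP in the gas phase. With the dispersion term back and the other basis set, the result is a barrier of 6.4 kcal/mol in electronic energy above the separated molecules at B3LYP-D3(BJ)/6-31G(d)//B3LYP-D3(BJ)/def2-SVP in the gas phase. The remaining level yields a barrier of 12.1 kcal/mol in electronic energy above the separated molecules at ωB97M-V/def2-TZVP//B3LYP-D3(BJ)/def2-SVP in the gas phase.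

How much energy does ring closure release? At the level of the geometries we have a reaction energy of -67.6 kcal/mol in electronic energy between the separate, relaxed molecules of the two sides at B3LYP-D3(BJ)/def2-SVP in the gas phase. Next on the board comes a reaction energy of -60.7 kcal/mol in electronic energy between the separate, relaxed molecules of the two sides at B3LYP/def2-SVP//B3LYP-D3(BJ)/def2-SVP in the gas phase. Then we write a reaction energy of -68.8 kcal/mol in electronic energy between the separate, relaxed molecules of the two sides at B3LYP-D3(BJ)/6-31G(d)//B3LYP-D3(BJ)/def2-SVP in the gas phase. The fourth entry is a reaction energy of -66.1 kcal/mol in electronic energy between the separate, relaxed molecules of the two sides at ωB97M-V/def2-TZVP//B3LYP-D3(BJ)/def2-SVP in the gas phase.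

Now the differences, in the same order. At B3LYP-D3(BJ)/def2-SVP, in electronic energy, the D3(BJ) dispersion term lowers the barrier, counted from the separated molecules, by 7.2 kcal/mol. Set against B3LYP-D3(BJ)/def2-SVP, B3LYP-D3(BJ)/6-31G(d)//B3LYP-D3(BJ)/def2-SVP moves the barrier, counted from the separated molecules, by 0.8 kcal/mol, which counts as about the same, both in electronic energy in the gas phase. Set against B3LYP-D3(BJ)/def2-SVP, ωB97M-V/def2-TZVP//B3LYP-D3(BJ)/def2-SVP raises the barrier, counted from the separated molecules, by 4.9 kcal/mol, both in electronic energy in the gas phase.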